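What can be read off the drawings before anything is computed? The hydrogen member, `C[C:6](C)([C:3]#N)[C:5]([NH2:8])=O`, has an amide group: N8 bears two hydrogens and is bonded to the carbonyl carbon C5. C6 carries two methyl groups, C3 of the cyano group and C5. The hydroxy member, `C[C:6](C)([C:3]#N)[C:5](=O)[NH:8]O`, differs in one place: a hydroxy group stands on N8 in the place of one hydrogen. Both members give `C[C:6](C)=[C:5]=O`, with `N#[C:3][NH2:8]` and `N#[C:3][NH:8]O` as the partners. N8-C3 forms, while C6-C3 and C5-N8 break, and the reacting atoms form a ring of four atoms at the transition state. The changed group stands directly on N8, an atom that makes one bond and gives up another.

What might that one group do? The forecaster reasoned that the barrier would depend on two things: how readily C5-N8 would give up its amide character, and how good a nucleophile N8 would be toward C3. It thought the hydroxy group would pull electron density from N8 and slow the attack. The forecaster argued that the oxygen lone pairs would push up the nitrogen lone pair and make it more available. It expected the hydroxy group to weaken the delocalisation of that lone pair into the carbonyl, and it reasoned that C5-N8 would then break more easily. The forecaster judged that a weak contact between the hydroxyl and the carbonyl oxygen would pull the other way. The forecaster concluded that the hydroxy member would have the lower barrier, and it guessed a figure for the gap.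

The level is ωB97M-V/def2-TZVP//B3LYP-D3(BJ)/def2-SVP in the gas phase and the energies are given in electronic energy, unless something else is named; a barrier is counted from the minimum at the reactant end of the path. The blind forecast that the hydroxy member would have the lower barrier holds: the barrier in electronic energy above the minimum at the reactant end of the path at ωB97M-V/def2-TZVP//B3LYP-D3(BJ)/def2-SVP in the gas phase for the hydroxy member, 85.1 kcal/mol, is lower than that for the hydrogen member, 92.0 kcal/mol. How wide is the gap? The barrier in electronic energy above the minimum at the reactant end of the path at ωB97M-V/def2-TZVP//B3LYP-D3(BJ)/def2-SVP in the gas phase of the hydroxy member lies 6.9 kcal/mol below that of the hydrogen member. The blind forecast of 2.0 kcal/mol for the gap by which the hydroxy member would lie below the other, both barriers taken in electronic energy above the minimum at the reactant end of the path at ωB97M-V/def2-TZVP//B3LYP-D3(BJ)/def2-SVP in the gas phase, came out 4.9 kcal/mol too small.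

What do the transition states look like? By bond order is meant the Wiberg bond order in the IAO basis, by charge the IAO charge, at B3LYP-D3(BJ)/def2-SVP. Which bond comes first? The group sits on N8, and C5-N8 is the bond that N8 gives up. How stretched is it? C5-N8 at the transition state of the hydrogen member, 2.06 Å, is shorter than N8-C5 at the transition state of the hydroxy member, 2.13 Å. And the other two bonds, with the charges on the carbons? The two members are about the same in the N8-C3 distance, the C6-C3 distance, the charge on C3, the charge on C6 and the charge on C5, all at the transition state.

How far has each bond come within one member? At the transition state of the hydrogen member, N8-C3 is further along than C6-C3, and C5-N8 is further along than C6-C3 at the transition state of the hydrogen member. The hydroxy member needs the same questions. At the transition state of the hydroxy member, C6-C3 is less advanced than N8-C3, and N8-C5 is further along than C6-C3 at the transition state of the hydroxy member. At the transition state of the hydroxy member, N8-C5 and N8-C3 are about equally far along. Where along the path does the saddle point sit? The transition state is central in both members.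

N8 carries the change. What charge does it hold? The charge on N8 at the transition state of the hydrogen member, -0.49 e, is more negative than that at the transition state of the hydroxy member, -0.19 e. Where does the step end? The reaction energy in electronic energy between the minima at the two ends of the path at ωB97M-V/def2-TZVP//B3LYP-D3(BJ)/def2-SVP in the gas phase for the hydrogen member, 43.0 kcal/mol, and that for the hydroxy member, 43.5 kcal/mol, are about the same.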